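In `[BH3-:6][NH3+:9].C[C:5](C)=[N:8]c1ccccc1F>>[BH2:6][NH2:9].C[CH:5](C)[NH:8]c1ccccc1F`, the bonds that have to be made are H9-N8 and H6-C5, and the bonds that have to be broken are H9-N9 and B6-H6. The step drawn here, read from left to right, is a transfer of two hydrogens from an amine borane to an imine.

Which molecule gives up the hydrogens? It is `[BH3-:6][NH3+:9]`. B6 and N9 are joined by a single bond. B6 bears three hydrogens, H6 among them, and a formal negative charge. N9 bears three hydrogens, H9 among them, and a formal positive charge. Neither atom carries a carbon group.

Which molecule takes them up? It is `C[C:5](C)=[N:8]c1ccccc1F`. C5 bears two methyl groups and a double bond to N8, and it has no hydrogen. N8 bears a six-membered aromatic carbon ring and has no hydrogen either. On that ring, the carbon next to the one attached to N8 bears a fluorine.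

Where does each hydrogen go? H9 passes from N9 to N8, from one nitrogen to another. H6 passes from B6 to C5, from boron to carbon. Both hydrogens start on neighbouring atoms of the amine borane and end on neighbouring atoms of the imine.

What is new in the products? C5-N8 drops to a single bond. In `C[CH:5](C)[NH:8]c1ccccc1F`, C5 now bears the former H6 beside its two methyl groups and N8, and N8 now bears the former H9 beside C5 and the fluorinated ring. In `[BH2:6][NH2:9]`, B6 and N9 each bear two hydrogens, are still bonded to each other and carry no formal charge.

Geometries from B3LYP-D3(BJ)/def2-SVP; on them electronic energies in the gas phase, barriers from the separated molecules. 12.1 kcal/mol at B3LYP/def2-SVP, 4.8 kcal/mol at B3LYP-D3(BJ)/def2-SVP: this step's barrier moves by -7.3 kcal/mol between the two. Of its class 52 steps are computed alike: for them that move has a median of -7.4 kcal/mol, and eight of ten lie between -8.0 kcal/mol and -6.5 kcal/mol: this step lies inside that span. For a next step of this class computed alike: add the class's median to the barrier at B3LYP/def2-SVP and allow for 0.9 kcal/mol: in eight of ten or more of these steps the sum lay that near the barrier at B3LYP-D3(BJ)/def2-SVP. For this step the sum is 4.7 kcal/mol and the barrier at B3LYP-D3(BJ)/def2-SVP 4.8 kcal/mol: 0.1 kcal/mol apart, within the allowance; without the median added the miss is 7.3 kcal/mol; this step is one of the 52 steps counted. B3LYP-D3(BJ)/def2-SVP puts this step's barrier too low: on the same geometries ωB97M-V/def2-TZVP gives 13.3 kcal/mol.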